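`C[N:6]([C:7](c1cccnc1)=[O:2])[Si:5](C)(C)C>>C/[N:6]=[C:7](\c1cccnc1)[O:2][Si:5](C)(C)C`

`CC[C:7](=[O:2])[N:6](C)[Si:5](C)(C)C>>CC/[C:7]([O:2][Si:5](C)(C)C)=[N:6]\C`

As drawn, from left to right, either reaction is a 1,3-shift of a silyl group from nitrogen to oxygen.

One change separates the two structures: the group on C7, a 3-pyridyl ring in the 3-pyridyl member and an ethyl chain in the ethyl member. The rest of the drawing is shared. Each reactant is a tertiary amide: C7 is the carbonyl carbon, double-bonded to O2 and single-bonded to N6, and N6 carries a methyl group plus a trimethylsilyl group, whose silicon is Si5. Now the bond changes, same for both. Si5-O2 forms. Si5-N6 breaks. N6-C7 rises to a double bond. C7-O2 drops to a single bond. Worth pinning down where the varied group sits: on C7, the atom next to both N6 and O2, and on neither of those two. In the 3-pyridyl member it is a six-membered ring with one ring nitrogen, and one ring carbon lies between that nitrogen and the carbon joined to C7. In the ethyl member it is a two-carbon chain joined through its methylene carbon. Products: two silyl imidates, with the methyl group still on N6, the trimethylsilyl group on O2, and the varied group on C7.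

Each structure is the one optimised in the gas phase, with the solvent model added by a single-point calculation; both members' barriers are counted from the reactant at its lowest located minimum; no lower barrier is named where the two lie within 1.0 kcal/mol; electronic energy and the level B3LYP-D3(BJ)/def2-SVP apply to every barrier here.

The barriers in the gas phase are 16.8 kcal/mol for the 3-pyridyl member and 18.3 kcal/mol for the ethyl member; the 3-pyridyl member's is the lower by 1.5 kcal/mol.

In a conductor-like polarizable continuum model of acetonitrile the barrier is 18.1 kcal/mol for the 3-pyridyl member and 19.3 kcal/mol for the ethyl member; the 3-pyridyl member's is the lower by 1.2 kcal/mol.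

The change from the gas phase to the conductor-like model of acetonitrile moves the 3-pyridyl member's barrier by +1.3 kcal/mol and the ethyl member's by +1.0 kcal/mol: the gap (the ethyl member's barrier less the 3-pyridyl member's) goes from +1.5 kcal/mol to +1.2 kcal/mol and so moves by 0.3 kcal/mol.

With 244 pairs of 171 reactions of this class counted, a gap moves by 0.2 kcal/mol in the median where a barrier moves by 0.8 kcal/mol (sizes alone), and by 0.5 kcal/mol or less in eight pairs of ten; the order that is called in the gas phase, in 162 pairs, stands in the conductor-like model of acetonitrile in 152, is turned round in none and is too close to call in 10; this pair is among those counted.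

If a further pair of this class is in question, the estimate of the gap in the conductor-like model of acetonitrile is the gap in the gas phase, to within 0.5 kcal/mol in eight cases of ten; the barriers themselves move at least twice as far: 0.8 kcal/mol in the median against 0.2 kcal/mol; how true the continuum model is lies outside these numbers.

Here the gap moves by 0.3 kcal/mol, which is within the allowance of 0.5 kcal/mol; the pair's order holds: the 3-pyridyl member has the lower barrier in the gas phase and in the conductor-like model of acetonitrile.

How often such an estimate holds was counted on some computed cases of the class; for further cases it may hold less often.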